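`FC(F)(F)[C:8]([CH:6]=[CH2:5])=[CH2:3].FC[CH:4]=[O:2]`

Every member of this series starts from the same diene, `[CH2:5]=[CH:6][C:8](=[CH2:3])C(F)(F)F`. Its trifluoromethyl group sits on C8, the carbon joined to both C3 and C6, and C3 and C5 are the two methylene ends. The other partner is an aldehyde, with C4 as its carbonyl carbon and O2 as its oxygen, and one methylene carbon stands next to C4. What varies hangs on that carbon. In the fluoro member it bears a single fluorine, as in `O=CCF`. In the other four it bears a phenyl ring, as in `O=CCc1c(F)c(F)c(F)c(F)c1F`, the partner of the pentafluorophenyl member.

Which bonds change? The fluoro member is drawn here: `FC(F)(F)[C:8]([CH:6]=[CH2:5])=[CH2:3].FC[CH:4]=[O:2]>>FC[C@H:4]1[CH2:3][C:8](C(F)(F)F)=[CH:6][CH2:5][O:2]1`. Two bonds form, C3-C4 and C5-O2, and a ring of six atoms closes through C3, C4, O2, C5, C6 and C8. In the drawn product C4-O2 drops to a single bond, C3-C8 drops to a single bond, C6-C5 drops to a single bond, and C8-C6 rises to a double bond. All five members share these drawn changes, and the varied group stays outside the new ring.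

How do the four phenyl members differ among themselves? The 3-fluorophenyl and 4-fluorophenyl members carry one fluorine on the ring, the 4-bromophenyl member carries one bromine, and the pentafluorophenyl member carries five fluorines.

How high is the barrier for each member? A word on the energies comes ahead of the answer: unless something else is named, barriers are counted from the separated molecules and given in electronic energy, in the gas phase, at ωB97M-V/def2-TZVP//B3LYP-D3(BJ)/def2-SVP. The members are compared by their exo transition states, and the endo ones are left out. Setting the single fluorine beside the ring with five, the barrier in electronic energy above the separated molecules at ωB97M-V/def2-TZVP//B3LYP-D3(BJ)/def2-SVP in the gas phase for the pentafluorophenyl member, 25.0 kcal/mol, is higher than that for the fluoro member, 23.8 kcal/mol. For the two rings with one fluorine, the barrier in electronic energy above the separated molecules at ωB97M-V/def2-TZVP//B3LYP-D3(BJ)/def2-SVP in the gas phase for the 3-fluorophenyl member, 24.1 kcal/mol, and that for the 4-fluorophenyl member, 24.0 kcal/mol, are about the same. The ring with bromine has a barrier for the 4-bromophenyl member of 23.6 kcal/mol in electronic energy above the separated molecules at ωB97M-V/def2-TZVP//B3LYP-D3(BJ)/def2-SVP in the gas phase. Over the whole series the calculation gives a range of 1.4 kcal/mol between the lowest and the highest value of the barrier in electronic energy above the separated molecules at ωB97M-V/def2-TZVP//B3LYP-D3(BJ)/def2-SVP in the gas phase in the series.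

What about the energy of the whole reaction? The fluoro partner comes with a reaction energy for the fluoro member of -33.0 kcal/mol in electronic energy between the separate, relaxed molecules of the two sides at ωB97M-V/def2-TZVP//B3LYP-D3(BJ)/def2-SVP in the gas phase. Next stands a reaction energy for the pentafluorophenyl member of -31.7 kcal/mol in electronic energy between the separate, relaxed molecules of the two sides at ωB97M-V/def2-TZVP//B3LYP-D3(BJ)/def2-SVP in the gas phase. The ring with fluorine in the meta place gives a reaction energy for the 3-fluorophenyl member of -31.7 kcal/mol in electronic energy between the separate, relaxed molecules of the two sides at ωB97M-V/def2-TZVP//B3LYP-D3(BJ)/def2-SVP in the gas phase. Its neighbour in the series has a reaction energy for the 4-fluorophenyl member of -31.8 kcal/mol in electronic energy between the separate, relaxed molecules of the two sides at ωB97M-V/def2-TZVP//B3LYP-D3(BJ)/def2-SVP in the gas phase. The bromine ring closes this list with a reaction energy for the 4-bromophenyl member of -32.2 kcal/mol in electronic energy between the separate, relaxed molecules of the two sides at ωB97M-V/def2-TZVP//B3LYP-D3(BJ)/def2-SVP in the gas phase.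

How far apart do the reacting atoms stand at the saddle point? The optimised structures have lengths of 2.07 Å for C3-C4 and 2.05 Å for C5-O2 at the transition state of the fluoro member and lengths of 2.07 Å for C3-C4 and 2.04 Å for C5-O2 at the transition state of the pentafluorophenyl member. The computed geometries of the remaining members have lengths of 2.07 Å for C3-C4 and 2.03 Å for C5-O2 at the transition state of the 3-fluorophenyl member, lengths of 2.07 Å for C3-C4 and 2.03 Å for C5-O2 at the transition state of the 4-fluorophenyl member and lengths of 2.07 Å for C3-C4 and 2.04 Å for C5-O2 at the transition state of the 4-bromophenyl member.

How far have the new bonds come by then? Here by bond order is meant the Wiberg bond order in the IAO basis, by charge the IAO charge, at B3LYP-D3(BJ)/def2-SVP. On average the two forming bonds stand at 39% of their change in bond order at the transition state of the fluoro member, and the transition state of the fluoro member is early. On average the two forming bonds stand at 41% of their change in bond order at the transition state of the pentafluorophenyl member, and the transition state of the pentafluorophenyl member is central. On average the two forming bonds stand at 41% of their change in bond order at the transition state of the 3-fluorophenyl member, and the transition state of the 3-fluorophenyl member is central. On average the two forming bonds stand at 41% of their change in bond order at the transition state of the 4-fluorophenyl member, and the transition state of the 4-fluorophenyl member is central. On average the two forming bonds stand at 40% of their change in bond order at the transition state of the 4-bromophenyl member, and the transition state of the 4-bromophenyl member is central.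

What charge does the carbonyl carbon carry at that point, one bond away from the carbon that holds the varied group? The calculation places 0.15 e on C4 at the transition state of the fluoro member, 0.17 e on C4 at the transition state of the pentafluorophenyl member and 0.17 e on C4 at the transition state of the 3-fluorophenyl member. It also places 0.17 e on C4 at the transition state of the 4-fluorophenyl member and 0.17 e on C4 at the transition state of the 4-bromophenyl member.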